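Two structures are drawn on the left of this reaction and one on the right: `c1ccc2c(c(C3/C(c4ccccc4N=3)=N/OC[CH:5]=[CH2:4])c[nH]2)c1.[C:9](#[N+:3][O-:6])C1CCCCC1>>C1(c2c[nH]c3c2cccc3)=Nc2ccccc2/C1=N\OC[C@@H:5]1[CH2:4][C:9](=[N:3][O:6]1)C1CCCCC1`. The substrate carries a terminal alkene: C4 is the terminal carbon, and C5 is joined to a methylene group whose other bond runs to the oxygen of the oxime ether. The large fused and indole-bearing part of the molecule lies beyond that oxygen. In the cyclohexyl nitrile oxide, C9 bears the cyclohexyl ring and is triply bonded to N3, which has a formal positive charge and is joined to O6, which has a formal negative charge. The new bonds are C4-C9 and C5-O6. C4-C5 becomes single, and C9-N3 is drawn as a double bond in the product. A five-membered ring holding one nitrogen and one oxygen appears on the right.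

Read left to right, the step is a cycloaddition of a nitrile oxide to a terminal alkene.

The forecaster saw the drawings, the bonds that change, the method and what was asked, and no number. The forecaster reasoned that both new bonds would form in one step with no intermediate. It judged the alkene to be unactivated and the cyclohexyl group to be electronically plain. The forecaster thought the large oxime ether part too remote to alter the bonding picture. It expected contact between the cyclohexyl group and the flat aromatic surface to be partly lost on alignment, and that loss should raise the barrier slightly. The forecaster reasoned that bending the dipole would be the main cost. It argued that strongly exothermic ring formation would make the transition state early. The forecaster reasoned from these points to one figure for the barrier. Both forming bonds should remain long at an early transition state. The forecaster expected C4-C9 to be ahead of C5-O6. It reasoned that the terminal carbon would be less hindered and that the dipole carbon would lead the bonding. It guessed a distance for each forming bond at the saddle point.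

The source of both energies and geometries is a neural network potential, OrbMol v2. The potential stands in for ωB97M-V/def2-TZVPD. Energies and geometries both carry a correction from a small network trained on related steps at the potential's target DFT level. Gas-phase electronic energy is meant, measured from the partners' complex.

How high is the step? The calculation yields an activation barrier of 17.6 kcal/mol. The blind guess of 15.0 kcal/mol for the barrier came out 2.6 kcal/mol too low. For the step as a whole, the computed energies show a -42.6 kcal/mol reaction energy from the first minimum to the last. The start is one located arrangement of the partners, in one conformer, which need not be the lowest.

The next matter is the electronic state of the saddle point, and here GFN2-xTB supplied charges and Wiberg bond orders. Between the two molecules, the substrate has given up electron density at the saddle point, and the cyclohexyl nitrile oxide has taken up electron density at the saddle point. Within the reacting atoms, the saddle point has a C4-C5 bond order of 1.68 at the saddle, a C9-N3 bond order of 2.11 and an N3-O6 bond order of 1.34. The two new contacts show a C4-C9 bond order of 0.28 and a C5-O6 bond order of 0.19.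

The product gives the reference for the distances, with C4-C9 of length 1.51 Å at the end of the path and a C5-O6 distance of 1.45 Å at the path's end. The optimised saddle point shows a C4-C9 separation of 2.15 Å in the transition structure, and the forecast of 2.25 Å for C4-C9 proved 0.10 Å too long. On the oxygen side of the ring, the same structure shows C5-O6 measuring 2.29 Å in the transition state. The forecast of 2.42 Å for C5-O6 lay 0.13 Å too long.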